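What sits at the reacting atoms as drawn? In `COc1cccc(C(C)(C)[S@@H+:1][SiH2-:2])c1>>COc1cccc(C(C)(C)[S:1][SiH3:2])c1`, sulfur atom S1 bears H1 and a carbon that carries two methyl groups and a benzene ring, and the ring has a methoxy group meta to that carbon. Silicon atom Si2 bears two hydrogens on the left side and three on the right, the former H1 being the third.

The step drawn here, read from left to right, is a shift of a hydrogen from sulfur to silicon in the Lewis adduct of a silylene with a single thiol molecule, the second half of the insertion into the S-H bond, computed in the gas phase.

What is the molecule on the left? The left side is `COc1cccc(C(C)(C)[SH+:1][SiH2-:2])c1`, one molecule with two formal charges that cancel each other. S1 has three bonds, one of them to H1, and carries the plus charge. Si2 has three bonds on this side and carries the minus charge.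

And the molecule on the right? The right side is `COc1cccc(C(C)(C)[S:1][SiH3:2])c1`, one molecule with formal charges at none of its atoms. Here S1 has two bonds and Si2 has four, one of them to the former H1.

Which bonds differ between the two sides? Si2-H1 is the new bond on the product side: it forms in this step. S1-H1 is the bond gone from that side: it breaks in the same step. H1 is the atom that these two bonds share.

The class is one in which one molecule becomes another; the level is B3LYP-D3(BJ)/def2-SVP in the gas phase, for geometries and harmonic frequencies too; both reaction energies are taken between the reactant and the product, each at its lowest located minimum, the reactant side's energy being taken off the product side's; the free energies refer to 298.15 K and to ideal gases at 1 atm each; by the entropy term is meant minus the temperature times the step's change of entropy: plus where entropy falls, minus where it rises. This step's reaction energy: -42.2 kcal/mol in electronic energy, -40.7 kcal/mol in free energy; the correction is +1.5 kcal/mol. The entropy term alone comes to +1.0 kcal/mol: as many molecules leave as entered, and what changes is mostly vibration; beside the entropy term stands +0.5 kcal/mol of zero-point energy and thermal enthalpy.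

Over 17,607 computed steps of every class in which one molecule becomes another (up to 26 non-hydrogen atoms), +0.1 kcal/mol is the median correction, and from -1.6 kcal/mol to +3.1 kcal/mol lie four in five; where no class is known, the rule by the count of molecules adds nothing to the electronic reaction energy; keep a margin of 3.0 kcal/mol. Counting this class alone, 141 steps give a median correction of +1.3 kcal/mol, four in five between +0.5 kcal/mol and +2.2 kcal/mol; the step told here stands inside that range. The reaction energy in free energy of a further step of this class is estimated as its electronic reaction energy plus 1.3 kcal/mol, the margin being 0.9 kcal/mol, that range's farthest reach from its median, which covers at least four in five of the counted steps; the margins told here describe the correction's spread, not the reaction energy's accuracy; a class whose margin is over half of its median (0.9 kcal/mol on 1.3 kcal/mol) settles the correction's sign in four cases of five and leaves its size between +0.5 kcal/mol and +2.2 kcal/mol: the sign carries over, the amount does not.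

Here the rule by the count of molecules leaves -42.2 kcal/mol as it stands, and the calculation gives -40.7 kcal/mol: a gap of 1.5 kcal/mol, inside that rule's margin of 3.0 kcal/mol. With the class's median instead, -42.2 kcal/mol plus 1.3 kcal/mol makes -40.9 kcal/mol, 0.2 kcal/mol away from the computed -40.7 kcal/mol, inside the class's margin of 0.9 kcal/mol; of the two the class's rule lands nearer.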